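Here is `C[C:4](C)([CH:9]=[O:7])[CH2:6][CH3:3]>>C[C:4](C)=[CH:9][OH:7].[CH2:3]=[CH2:6]`: which bonds change, what barrier does the calculation give at two levels, and what do I allow for a next step of this kind?

O7-H3 has to be made, and C3-H3 and C4-C6 have to be broken. A hydrogen-oxygen bond forms, a carbon-carbon bond breaks, a carbon-hydrogen bond breaks, two carbon-carbon single bonds become double bonds and a carbon-oxygen double bond becomes a single bond: this pattern the step shares with the other members of its class, steps that start from one molecule, all from two public data sets, all recomputed alike. The sorting looks at the changing bonds and at which of them share an atom, at nothing beyond in the molecule; the members hold up to 10 non-hydrogen atoms.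

Let us look at what carries those bonds. The reactant `[CH3:3][CH2:6][C:4](C)(C)[CH:9]=[O:7]` is an aldehyde. Its carbonyl carbon C9 holds O7 by a double bond, bears one hydrogen and is joined to C4. C4 is a quaternary carbon with four carbon neighbours: two methyl groups, C9 and the methylene carbon C6 of an ethyl group. The methyl carbon of that ethyl group is C3, and H3 is one of its three hydrogens. O7 and H3 start as atoms of different ends of the molecule, joined only through the carbon chain. At the saddle point the reacting atoms form a ring of six atoms. C6-C3 rises to a double bond, C4-C9 rises to a double bond, and C9-O7 drops to a single bond. The two products are ethene, `[CH2:3]=[CH2:6]`, made of C6 and C3, and the enol `C[C:4](C)=[CH:9][OH:7]`, in which O7 bears the former H3 and C9 bears the new hydroxyl group.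

Geometries from B3LYP-D3(BJ)/def2-SVP; on them electronic energies in the gas phase, barriers from the minimum at the reactant end of the path. 57.9 kcal/mol at M06-2X/def2-TZVP, 60.3 kcal/mol at ωB97M-V/def2-TZVP: this step's barrier moves by +2.4 kcal/mol between the two. Of its class 32 steps are computed alike: for them that move has a median of +2.1 kcal/mol, and eight of ten lie between +1.1 kcal/mol and +2.7 kcal/mol: this step lies inside that span. For a next step of this class computed alike, add the class's median to its barrier at M06-2X/def2-TZVP and allow 1.0 kcal/mol either way for the barrier at ωB97M-V/def2-TZVP: it held in eight of ten or more of these steps. If nothing is added, this step's barrier at M06-2X/def2-TZVP is 2.4 kcal/mol off the one at ωB97M-V/def2-TZVP; adding the median gives 60.0 kcal/mol and leaves 0.3 kcal/mol: within the allowance. This step is itself among the 32 steps counted.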